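`C1CC1[C:8]([CH:2]=[CH2:6])=[CH2:4].O=[N+]([O-])[CH:9]=[CH2:3]`

Look first at what is drawn. Both dienes carry their group on C8, an inner carbon of the diene: a cyclopropyl ring in `[CH2:6]=[CH:2][C:8](=[CH2:4])C1CC1` and a bromine atom in `[CH2:6]=[CH:2][C:8](=[CH2:4])Br`. The partner in both reactions is `[CH2:3]=[CH:9][N+](=O)[O-]`, with the nitro group on C9 and a bare methylene end at C3. C6-C3 forms at one end of the diene and C4-C9 forms at the other. C8 gets no new partner of its own, but it stands right beside C4, the atom that takes up the nitro-bearing carbon.

The forecaster reasoned that a cyclopropyl group would donate through its bent ring bonds and would make the diene more nucleophilic. Against an electron-poor partner, that should lower the barrier. It thought that bromine would pull more by induction than it would give back through its lone pairs, and that the barrier would be higher. The forecaster argued that the cyclopropyl group would also polarise the diene toward C4. It reasoned that pairing C4 with the less electrophilic C9 would be a mismatch and would erode part of the advantage. It expected the cyclopropyl member to have the lower barrier, and it guessed a figure for the gap that would remain.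

For the energies from here on, unless something else is named, an energy here is an electronic energy at ωB97M-V/def2-TZVP on geometries from B3LYP-D3(BJ)/def2-SVP in the gas phase, and a barrier is counted from the separated molecules. The blind forecast that the cyclopropyl member would have the lower barrier holds: the barrier in electronic energy above the separated molecules at ωB97M-V/def2-TZVP//B3LYP-D3(BJ)/def2-SVP in the gas phase for the cyclopropyl member, 13.9 kcal/mol, is lower than that for the bromo member, 16.4 kcal/mol. On the size of the gap, the blind forecast of 1.2 kcal/mol for the gap by which the cyclopropyl member would lie below the other, both barriers taken in electronic energy above the separated molecules at ωB97M-V/def2-TZVP//B3LYP-D3(BJ)/def2-SVP in the gas phase, came out 1.3 kcal/mol too small, which counts as a hit. Set side by side, the barrier in electronic energy above the separated molecules at ωB97M-V/def2-TZVP//B3LYP-D3(BJ)/def2-SVP in the gas phase of the bromo member lies 2.5 kcal/mol above that of the cyclopropyl member.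

Start at the transition state with the bond that closes beside the group, C4-C9. C4-C9 at the transition state of the cyclopropyl member, 2.45 Å, is longer than that bond at the transition state of the bromo member, 2.39 Å. The other new bond is C6-C3. The bond orders are of Wiberg's kind, in the IAO basis, at B3LYP-D3(BJ)/def2-SVP. The two members are about the same in the C6-C3 distance and the mean share of their change in bond order that the two forming bonds have made, all at the transition state. Each member also has its own pair of lengths. C6-C3 at the transition state of the cyclopropyl member, 2.14 Å, is shorter than C4-C9, 2.45 Å, and at the transition state of the cyclopropyl member, C6-C3 is further along than C4-C9. C4-C9 at the transition state of the bromo member, 2.39 Å, is longer than C6-C3, 2.16 Å. On how evenly the two new bonds develop, the synchronicity at the transition state of the bromo member, 0.81, is larger than that at the transition state of the cyclopropyl member, 0.75. The transition state is early in both members.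

C2-C8 rises to a double bond while C2-C6, C4-C8 and C3-C9 drop to single bonds, and the products are `O=[N+]([O-])[C@@H]1CCC=C(C2CC2)C1` and `O=[N+]([O-])[C@H]1CCC=C(Br)C1`. The reaction energy in electronic energy between the separate, relaxed molecules of the two sides at ωB97M-V/def2-TZVP//B3LYP-D3(BJ)/def2-SVP in the gas phase for the cyclopropyl member, -52.0 kcal/mol, and that for the bromo member, -51.4 kcal/mol, are about the same. One last pair of barriers remains. The barrier in electronic energy above the separated molecules at B3LYP-D3(BJ)/def2-SVP in the gas phase for the bromo member, 9.4 kcal/mol, is higher than that for the cyclopropyl member, 5.4 kcal/mol.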